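`CC(=O)[N-:1][N+:8](C)=[CH2:6].C[C:2]#[C:9]c1ncco1`

Start with what sits on the reacting atoms. N1 carries the acetyl group and a formal negative charge. Its neighbour N8 carries a methyl group and a formal positive charge, and it is double bonded to C6, a methylene end. On the alkyne, C2 carries a methyl group and C9 carries the oxazole ring, so the two alkyne carbons are different and each has its own partner in the drawing. As drawn, the reaction is `CC(=O)[N-:1][N+:8](C)=[CH2:6].C[C:2]#[C:9]c1ncco1>>CC(=O)[N:1]1[N:8](C)[CH2:6][C:9](c2ncco2)=[C:2]1C`. The step drawn here, read from left to right, is a 1,3-dipolar cycloaddition of an azomethine imine to an alkyne.

Reading the labels across the arrow, two bonds form, C6-C9 and N1-C2. C6-N8 drops to a single bond. C9-C2 is a triple bond on the left of the arrow and drops to a double bond. The atoms N1, N8, C6, C9 and C2 make up the new ring: N1 is joined to N8 and to C2, and C6 is joined to N8 and to C9. The acetyl group stays on N1 and the methyl group on N8, and the oxazole ring comes through the step as drawn, with no bond of its own marked as changing. The left-hand molecule is neutral overall, with its two charges on neighbouring nitrogens; the product has no formal charges.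

A chemist planning this wants numbers for a few plain things: the position of the transition state, the height of the barrier and the energy of the step overall. For those numbers, unless something else is named, an energy here is an electronic energy at B3LYP-D3(BJ)/def2-SVP in the gas phase and a barrier is counted from the complex of the two partners. For the bonds, by bond order is meant the Wiberg bond order in the IAO basis.

Take the atoms of the two new bonds, C6 with C9 and N1 with C2: once 24% of the stretch of the path in which the bonds change lies behind, the electronic energy at B3LYP-D3(BJ)/def2-SVP in the gas phase has come to 11.6 kcal/mol above the complex of the two partners; C6-C9 measures 2.41 Å (bond order 0.15), N1-C2 measures 2.50 Å (0.13).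

Where on this stretch does the transition state lie? The transition state lies at 36% of the stretch of the path in which the bonds change. Is this transition state early or late? Early or late is judged here by the bond orders: on average the two forming bonds have come 25% of their way at the transition state (early under 40%, late over 60%), which makes it early; the place on the way, in per cent of the stretch, is a second measure.

How high is the climb? The calculation finds a barrier of 12.6 kcal/mol at B3LYP-D3(BJ)/def2-SVP in the gas phase, in electronic energy, above the complex of the two partners. Right beside it stands a barrier of 15.3 kcal/mol at ωB97M-V/def2-TZVP//B3LYP-D3(BJ)/def2-SVP in the gas phase, in electronic energy, above the complex of the two partners. The path runs in one stage.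

Look again at C6-C9 and N1-C2: once 76% of the stretch of the path in which the bonds change lies behind, the electronic energy at B3LYP-D3(BJ)/def2-SVP in the gas phase has come to 10.5 kcal/mol below the complex of the two partners; C6-C9 measures 1.60 Å (bond order 0.89), N1-C2 measures 1.91 Å (0.71). At 76% of that stretch the path is not yet at its end: the energy there lies 44.9 kcal/mol above the minimum at the product end of the path. The step has a -55.4 kcal/mol reaction energy at B3LYP-D3(BJ)/def2-SVP in the gas phase, in electronic energy, between the minima at the two ends of the path.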